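What does this molecule do when it splits into two smaller molecules, and how high is the barrier to that?

Begin with the groups on the reacting atoms in `C=[C:5]([OH:7])[N:8](N)[C:2](N)=O>>N[C:2](=O)[OH:7].C=[C:5]=[N:8]N`: C5 carries the hydroxyl oxygen O7 and a methylene end, C2 carries an amino group and a carbonyl oxygen, and N8, bonded to both carbons, carries a further amino group. In this step a carbon-oxygen bond forms, a carbon-nitrogen bond breaks, a carbon-oxygen bond breaks and a carbon-nitrogen single bond becomes a double bond; the steps of its class, steps that start from one molecule, taken from two public data sets and computed anew, all share this pattern of bonds between the same elements. Of a structure only the changing bonds, and which of them have an atom in common, decide on membership; 10 non-hydrogen atoms is the largest member's size.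

The reactant is a single open-chain molecule: an enol unit, C5 with its hydroxyl group and its double bond to the methylene end, joined through N8 to the carbonyl unit at C2. As drawn, O7 and C2 are three bonds apart, along the chain O7, C5, N8, C2. C2-O7 forms between the ends of that chain. N8-C2 breaks and C5-O7 breaks. N8-C5 rises to a double bond. At the saddle point the reacting atoms C2, O7, C5 and N8 form a ring of four atoms. In carbamic acid, `N[C:2](=O)[OH:7]`, C2 bears O7 as its hydroxyl group in place of N8; in the ketenimine `C=[C:5]=[N:8]N`, C5 bears double bonds to the methylene carbon and to N8, and N8 bears its amino group.

Measured from the minimum at the reactant end of the path, the two barriers share one level, B3LYP-D3(BJ)/def2-SVP in the gas phase, which also gave geometries and harmonic frequencies; in this class one molecule passes through the saddle point. The zero-point energy is the vibrational energy left at absolute zero; the saddle point's share less the starting point's is added to the electronic barrier. The electronic barrier of this step, 75.3 kcal/mol, becomes 72.3 kcal/mol with zero-point energy: the correction amounts to -3.0 kcal/mol. -3.2 kcal/mol is the median correction over 134 of the class's steps, and -4.0 kcal/mol to -2.3 kcal/mol holds four in five of them; the step told here lies inside that range. For a further step of the class: its electronic barrier less 3.2 kcal/mol, margin 0.9 kcal/mol: enough in at least four of five counted steps. Here: 72.1 kcal/mol with the median correction, 72.3 kcal/mol by the calculation: 0.2 kcal/mol apart, inside the margin.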